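We start at the board with what sits on the reacting atoms: `CO[B:6](OC)[CH2:1][C:3]#[CH:2].c1csc([CH:9]=[O:7])c1>>CO[B:6](OC)[O:7][C@H:9](c1cccs1)[CH:2]=[C:3]=[CH2:1]`. B6 carries two methoxy groups and the methylene carbon C1. C1 is bonded to C3 of the triple bond, and C2 is its terminal carbon. C9 carries the thiophene ring and is doubly bonded to O7. Across the arrow, C2-C9 forms, B6-O7 forms and C1-B6 breaks. C3-C1 rises to a double bond, C2-C3 drops from a triple to a double bond and O7-C9 drops to a single bond. The step drawn here, read from left to right, is a propargylboration of an aldehyde, in which the far end of the triple bond takes the carbonyl carbon over a ring of six.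

How high should the climb be? The forecaster reasoned that nothing would leave and no charges would need separating. It reasoned that the barrier would depend on how well boron grips the oxygen and on the cost of bending the alkyne toward the aldehyde. The forecaster argued that the methoxy groups would blunt the Lewis acidity of boron and push the barrier up. The forecaster thought that the thiophene ring would make C9 less electrophilic at some further cost. The forecaster judged that the well-organized cyclic geometry would offset this. The forecaster expected a clearly downhill step from a new boron-oxygen bond and a carbon-carbon sigma bond replacing a boron-carbon bond and the carbonyl pi bond. The forecaster thought that the alkyne-to-allene change and the lost conjugation between carbonyl and thiophene ring would trim the energy released.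

Now we fix our convention: barriers are counted from the separated molecules; unless something else is named they are given in electronic energy, in the gas phase, at ωB97M-V/def2-TZVP//B3LYP-D3(BJ)/def2-SVP. The climb to the saddle point comes out as a 9.2 kcal/mol barrier in electronic energy above the separated molecules at ωB97M-V/def2-TZVP//B3LYP-D3(BJ)/def2-SVP in the gas phase. The blind forecast of 15.0 kcal/mol for the barrier in electronic energy above the separated molecules at ωB97M-V/def2-TZVP//B3LYP-D3(BJ)/def2-SVP in the gas phase lies 5.8 kcal/mol over the calculated value.

We now walk through the kinds of energy. With zero-point energy included, we write down a 9.9 kcal/mol barrier in electronic energy with zero-point energy above the separated molecules at ωB97M-V/def2-TZVP//B3LYP-D3(BJ)/def2-SVP in the gas phase. Enthalpy gives a 9.1 kcal/mol barrier in enthalpy above the separated molecules at ωB97M-V/def2-TZVP//B3LYP-D3(BJ)/def2-SVP in the gas phase. The next entry on the board is a 24.5 kcal/mol barrier in free energy (harmonic, 1 atm) above the separated molecules at ωB97M-V/def2-TZVP//B3LYP-D3(BJ)/def2-SVP in the gas phase. The treatment of low modes after Grimme places each vibration's entropy between that of a harmonic oscillator and that of a free rotor, the softer vibrations sitting closer to the rotor, while zero-point energy and enthalpy stay harmonic. With that treatment we have a 24.8 kcal/mol barrier in free energy (low modes after Grimme, 1 atm) above the separated molecules at ωB97M-V/def2-TZVP//B3LYP-D3(BJ)/def2-SVP in the gas phase. For the other standard state we write a 22.6 kcal/mol barrier in free energy (harmonic, 1 M) above the separated molecules at ωB97M-V/def2-TZVP//B3LYP-D3(BJ)/def2-SVP in the gas phase, and beside it a 22.9 kcal/mol barrier in free energy (low modes after Grimme, 1 M) above the separated molecules at ωB97M-V/def2-TZVP//B3LYP-D3(BJ)/def2-SVP in the gas phase.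

Now we keep the structures and swap the method: the barrier in electronic energy above the separated molecules in the gas phase, always with the saddle point and the minima on both sides as optimised at B3LYP-D3(BJ)/def2-SVP, comes to 2.8 kcal/mol at B3LYP-D3(BJ)/def2-SVP, 3.7 kcal/mol at B3LYP-D3(BJ)/6-31G(d), 4.5 kcal/mol at PBE0-D3(BJ)/def2-TZVP, 12.5 kcal/mol at ωB97X-D/6-311+G(d,p) and 9.2 kcal/mol at ωB97M-V/def2-TZVP. We compare each with the starting method. Here going from B3LYP-D3(BJ)/def2-SVP to B3LYP-D3(BJ)/6-31G(d)//B3LYP-D3(BJ)/def2-SVP, in electronic energy in the gas phase, moves the barrier, counted from the separated molecules, by 0.9 kcal/mol, which counts as about the same. Next, going from B3LYP-D3(BJ)/def2-SVP to PBE0-D3(BJ)/def2-TZVP//B3LYP-D3(BJ)/def2-SVP, in electronic energy in the gas phase, raises the barrier, counted from the separated molecules, by 1.7 kcal/mol. Then going from B3LYP-D3(BJ)/def2-SVP to ωB97X-D/6-311+G(d,p)//B3LYP-D3(BJ)/def2-SVP, in electronic energy in the gas phase, raises the barrier, counted from the separated molecules, by 9.7 kcal/mol.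

The continuum models go on the board at the end. For the toluene pair, going from the gas phase to a conductor-like polarizable continuum model of toluene at B3LYP-D3(BJ)/def2-SVP, in electronic energy, raises the barrier, counted from the separated molecules, by 1.3 kcal/mol, and going from the gas phase to the SMD (solvation model based on density) continuum model of toluene at B3LYP-D3(BJ)/def2-SVP, in electronic energy, raises the barrier, counted from the separated molecules, by 1.8 kcal/mol. For the acetonitrile pair, going from the gas phase to a conductor-like polarizable continuum model of acetonitrile at B3LYP-D3(BJ)/def2-SVP, in electronic energy, raises the barrier, counted from the separated molecules, by 2.4 kcal/mol, and going from the gas phase to the SMD (solvation model based on density) continuum model of acetonitrile at B3LYP-D3(BJ)/def2-SVP, in electronic energy, raises the barrier, counted from the separated molecules, by 2.8 kcal/mol.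

Where does the step lead? The path ends at a -32.9 kcal/mol reaction energy in electronic energy between the minima at the two ends of the path at ωB97M-V/def2-TZVP//B3LYP-D3(BJ)/def2-SVP in the gas phase. We also note a -32.7 kcal/mol reaction energy in electronic energy between the minima at the two ends of the path at B3LYP-D3(BJ)/def2-SVP in the gas phase. The calculation adds a -39.6 kcal/mol reaction energy in electronic energy between the separate, relaxed molecules of the two sides at ωB97M-V/def2-TZVP//B3LYP-D3(BJ)/def2-SVP in the gas phase. The blind forecast of -20.0 kcal/mol for the reaction energy in electronic energy between the separate, relaxed molecules of the two sides at ωB97M-V/def2-TZVP//B3LYP-D3(BJ)/def2-SVP in the gas phase lies 19.6 kcal/mol over the calculated value.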